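Which bonds change in the step `CC(C)(C)/[CH:3]=[CH:7]/[CH2:4][S@@:8](C)=[O:9]>>CC(C)(C)[C@H:3]([O:9][S:8]C)[CH:7]=[CH2:4]`, and what barrier does it carry?

C3-O9 has to be made and C4-S8 has to be broken. As drawn, from left to right, this step is a [2,3]-sigmatropic rearrangement of an allylic sulfoxide or selenoxide (the Mislow-Evans type).

The reactant, `C[S@@:8](=[O:9])[CH2:4]/[CH:7]=[CH:3]/C(C)(C)C`, is an open-chain sulfoxide with one stereocentre, the sulfur atom S8. S8 carries three groups: the oxygen O9, drawn doubly bonded to it, a methyl group and the methylene carbon C4. C4 is joined to C7, and C7 is joined by a double bond to C3. That double bond is drawn trans, with C4 at one end and the tert-butyl group at the other. C3 bears the tert-butyl group and one hydrogen, C7 bears one hydrogen, and C4 bears two hydrogens.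

The reacting atoms are five, read along the chain: C3, C7, C4, S8 and O9. The two ends of this chain, C3 and O9, are the atoms of the new bond. One bond forms and one bond breaks, and three further bonds change their order. C3-C7 drops to a single bond. C7-C4 rises to a double bond. S8-O9 drops to a single bond. At the saddle point C3, C7, C4, S8 and O9 form a ring of five atoms.

The product, `[CH2:4]=[CH:7][C@@H:3]([O:9][S:8]C)C(C)(C)C`, is a sulfenate ester. Its new bond joins C3 to O9, and C3 is now a stereocentre bearing oxygen, the tert-butyl group, one hydrogen and a vinyl group made up of C7 and C4. S8 now bears O9 and the methyl group.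

Gas phase, electronic energies, barriers from the reactant at its lowest located minimum; the geometries come from B3LYP-D3(BJ)/def2-SVP. At M06-2X/def2-TZVP this step's barrier is 23.2 kcal/mol, at ωB97M-V/def2-TZVP 23.7 kcal/mol: a move by +0.5 kcal/mol. Its class, 99 steps computed alike, has a median of +0.4 kcal/mol for that change, with eight of ten from -0.2 kcal/mol to +1.0 kcal/mol: this step lies inside that span. A small median move, +0.4 kcal/mol: what counts on a next step of this class computed alike is the allowance, 0.6 kcal/mol around the barrier at M06-2X/def2-TZVP with the median added: it held in eight of ten or more of these steps. For this step the sum is 23.6 kcal/mol and the barrier at ωB97M-V/def2-TZVP 23.7 kcal/mol: 0.1 kcal/mol apart, within the allowance; without the median added the miss is 0.5 kcal/mol; this step is itself among the 99 steps counted.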